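`Cl/[CH:8]=[CH:2]/[CH:1]=[CH2:5].O=C/[CH:6]=[CH:4]/c1ccco1>>O=C[C@@H:6]1[C@H:8](Cl)[CH:2]=[CH:1][CH2:5][C@H:4]1c1ccco1`

`Cl/[CH:8]=[CH:2]/[CH:1]=[CH2:5].CC/[CH:4]=[CH:6]/C=O>>CC[C@H:4]1[CH2:5][CH:1]=[CH:2][C@H:8](Cl)[C@@H:6]1C=O`

Each of the two reactions drawn here, read from left to right, is a Diels-Alder reaction.

The single change between the two structures is the group on C4: a 2-furyl group in the 2-furyl member, an ethyl group in the ethyl member. The 2-furyl group is a furan ring attached through the carbon next to its oxygen; the ethyl group is a plain two-carbon chain. C4 receives a new bond in the reaction, so the changed group stands directly on a reacting atom. The rest is common to both members. The diene is a four-carbon chain running C8, C2, C1, C5, with double bonds C2-C8 and C5-C1, chlorine on C8 and a methylene end at C5. Its partner is an unsaturated aldehyde with the double bond C4-C6 and a formyl group on C6. Two bonds form: C5-C4 and C8-C6. C2-C8 drops to a single bond, C5-C1 drops to a single bond, C4-C6 drops to a single bond, and C1-C2 rises to a double bond. Each member gives a cyclohexene, a ring of six carbons with its double bond at C1-C2. Chlorine stands on C8, formyl on C6, and the 2-furyl or ethyl group on C4, three neighbouring ring carbons.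

For either member a barrier is the height above the separated molecules; the geometries come from B3LYP-D3(BJ)/def2-SVP for both levels; the kind of energy and the medium stay the same throughout: electronic energy, in the gas phase; at 1.0 kcal/mol or less a gap counts as too close to call.

The 2-furyl member comes to a barrier of 12.3 kcal/mol at B3LYP-D3(BJ)/def2-SVP, the ethyl member to one of 11.3 kcal/mol: the two lie 1.0 kcal/mol apart, too close to call.

For the 2-furyl member the barrier at B3LYP-D3(BJ)/def2-TZVP is 17.7 kcal/mol, for the ethyl member it is 16.1 kcal/mol, a gap of 1.6 kcal/mol with the ethyl member as the lower.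

Going from B3LYP-D3(BJ)/def2-SVP to B3LYP-D3(BJ)/def2-TZVP, the barrier of the 2-furyl member moves by +5.4 kcal/mol, that of the ethyl member by +4.8 kcal/mol; with its sign, as the ethyl member's barrier less the 2-furyl member's, the gap reads -1.0 kcal/mol and then -1.6 kcal/mol: a move of 0.6 kcal/mol.

For the 3,505 pairs counted in this class, which 3,749 reactions make up, a gap moves by 0.3 kcal/mol in the median where a barrier moves by 4.1 kcal/mol (sizes alone), and by 0.7 kcal/mol or less in eight pairs of ten; among the 2,051 pairs with a called gap at B3LYP-D3(BJ)/def2-SVP the order is the same at B3LYP-D3(BJ)/def2-TZVP for 1,809, the other way round for 2 and too close to call for 240; this pair is one of those counted.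

As for a further pair of this class, the gap at B3LYP-D3(BJ)/def2-TZVP is estimated as the gap at B3LYP-D3(BJ)/def2-SVP, plus or minus 0.7 kcal/mol in eight cases of ten; against a gap's 0.3 kcal/mol, a barrier's own median move is 4.1 kcal/mol: twice as much or more; the 0.7 kcal/mol comes from the spread of the gaps' moves and holds nothing of the error of either level.

This pair's own move of the gap, 0.6 kcal/mol, lies within the 0.7 kcal/mol of eight in ten; at B3LYP-D3(BJ)/def2-SVP the two are too close to call; at B3LYP-D3(BJ)/def2-TZVP the ethyl member has the lower barrier.

How often such an estimate holds was counted on some computed cases of the class; for further cases it may hold less often.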